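Look at the step as drawn: `C=C[CH2:2][CH2:6][S@:1](C)=[O:5]>>C=C[CH:2]=[CH2:6].C[S:1][OH:5]`. Which groups sit at the reacting atoms? S1 carries a methyl group and the oxygen O5, drawn with a double bond to it, and its third neighbour is the methylene carbon C6. S1 is also drawn as a stereocentre. C6 joins on to C2, which bears two hydrogens, one of them named H2, and a vinyl group. The step drawn here, read from left to right, is a sulfoxide syn elimination.

Now, which bonds have to change between these atoms? You can count them from the two sides of the arrow. Two bonds break and one forms. H2-C2 breaks, and H2-O5 forms, with the hydrogen passing from carbon to oxygen. C6-S1 breaks as well, and this parts the sulfur group from the carbon chain. C2 and C6 have each lost a bond to another atom, and C2-C6 rises to a double bond, while S1-O5 drops to a single bond.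

What about the groups that look on? The methyl group stays on S1 on both sides of the arrow, and the vinyl group stays on C2. How many molecules come out? Two. One is the diene `C=C[CH:2]=[CH2:6]`, where the new double bond C2-C6 stands next to the double bond of the former vinyl group, and C6 is now a terminal methylene. The other is `C[S:1][OH:5]`, where S1 has two neighbours, the methyl group and O5, and O5 now bears the former H2.

Barriers from the reactant at its lowest located minimum, in electronic energy, in the gas phase, on geometries optimised at B3LYP-D3(BJ)/def2-SVP. This step's barrier is 22.1 kcal/mol at B3LYP-D3(BJ)/def2-SVP and 28.5 kcal/mol at B3LYP-D3(BJ)/def2-TZVP: it moves by +6.4 kcal/mol. Its class, 35 steps computed alike, has a median of +6.5 kcal/mol for that change, with eight of ten from +6.0 kcal/mol to +7.2 kcal/mol: this step lies inside that span. For a next step of this class computed alike: add the class's median to the barrier at B3LYP-D3(BJ)/def2-SVP and allow for 0.7 kcal/mol: in eight of ten or more of these steps the sum lay that near the barrier at B3LYP-D3(BJ)/def2-TZVP. On this step itself 22.1 kcal/mol with the median added gives 28.6 kcal/mol, 0.1 kcal/mol from the 28.5 kcal/mol at B3LYP-D3(BJ)/def2-TZVP: within that allowance; with nothing added the two barriers lie 6.4 kcal/mol apart; this step is itself among the 35 steps counted.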